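Notes to self on the ring opening of `C[CH:2]1[CH2:8][CH:5]=[C:9]=[CH:6][CH:4]1N`. Start with what sits where. The ring as drawn has six carbons. C4 carries the amino group and C2, its neighbour, carries a methyl group. C8 is a plain methylene between C2 and C5. C5, C9 and C6 are the three carbons of the cumulated double-bond unit inside the ring, and C6 closes the ring back to C4.

The products are `N/[CH:4]=[CH:6]\[C:9]#[CH:5]` and `C[CH:2]=[CH2:8]`. So two ring bonds have to go: C4-C2 breaks and C8-C5 breaks. The rest is a shift of bonding around the ring. C2-C8 rises to a double bond and ends up in the propene. C4-C6 rises to a double bond next to the amino group. The C5-C9 pair ends up as the triple bond, and C6-C9 drops to a single bond. The reacting atoms form a ring of six atoms at the transition state.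

What would one expect from the structures alone? The forecaster reasoned that the amino group could feed electron density toward C4 as its bond to C2 stretches. It reasoned that the methyl group on C2 should steady whatever character develops at the other end of that bond. The forecaster thought the other breaking bond has no such help, so it expected the bond between the two substituted carbons to give way first. It still expected no intermediate, since the second bond should go smoothly once the first has begun to give. The forecaster argued that forcing the cumulated unit into a six-membered ring destabilises the reactant, and that relief of this should pull the barrier down against an ordinary ring of that size. Weighing that pull against the cost of stretching two bonds, the forecaster expected a central transition state.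

Now along the path. Conventions: what follows is electronic energy at B3LYP-D3(BJ)/def2-SVP in the gas phase wherever nothing else is named, with each barrier counted from the minimum at the reactant end of the path; bond orders are Wiberg bond orders in the IAO basis.

Look at the two breaking bonds at the reactant end of the stretch: at 1% of the stretch of the path in which the bonds change the electronic energy at B3LYP-D3(BJ)/def2-SVP in the gas phase is 7.2 kcal/mol above the minimum at the reactant end of the path, with C4-C2 at 1.77 Å (bond order 0.86), C8-C5 at 1.54 Å (0.98).

The quantities to watch from here are the two lengths and their bond orders, plus the energy. For the position of each bond on the way, C4-C2 is half changed at 37% of the stretch of the path in which the bonds change, while C8-C5 is half changed at 65% of that stretch. On sequence: the blind forecast that C4-C2 would change before C8-C5 along the path holds: along the path C4-C2 changes before C8-C5.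

Where is the top? In the calculation the transition state lies at 62% of the stretch of the path in which the bonds change. The blind forecast that the transition state would be central does not hold: judged by how far the bond changes have come, the transition state is late.

The height of that top comes out as a 33.9 kcal/mol barrier in electronic energy above the minimum at the reactant end of the path at B3LYP-D3(BJ)/def2-SVP in the gas phase. A single-point refinement on the same geometry yields a 43.1 kcal/mol barrier in electronic energy above the minimum at the reactant end of the path at ωB97M-V/def2-TZVP//B3LYP-D3(BJ)/def2-SVP in the gas phase. For the height, the blind forecast of 35.0 kcal/mol for the barrier in electronic energy above the minimum at the reactant end of the path at B3LYP-D3(BJ)/def2-SVP in the gas phase lies 1.1 kcal/mol over the calculated value and counts as a hit.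

Then the product end, where the two fragments are what to look at: at 99% of the stretch of the path in which the bonds change the electronic energy at B3LYP-D3(BJ)/def2-SVP in the gas phase is 18.4 kcal/mol above the minimum at the reactant end of the path, with C4-C2 at 2.87 Å (bond order 0.03), C8-C5 at 2.48 Å (0.07).

As to how many stages the profile has, the blind forecast that the path would run in one stage holds: the path has a single stage.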